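A: As drawn, `CO[C:7]1=[N:4][C@H:8](C2OCCO2)[CH2:6]1` and `CO[C:7]1=[N:4][C@H:8](c2ccc(Cl)cc2)[CH2:6]1` are each a four-membered ring of three carbons and one nitrogen, with a methoxy group on the carbon doubly bound to that nitrogen. That methoxy group sits on C7 in both. The group that varies sits on C8: a dioxolanyl group in one member, a 4-chlorophenyl group in the other.

B: And the reaction itself?

A: Here it is for the first member: `CO[C:7]1=[N:4][C@H:8](C2OCCO2)[CH2:6]1>>CO[C:7](/[N:4]=[CH:8]/C1OCCO1)=[CH2:6]`. C6-C8 breaks and the ring opens. C6-C7 rises to a double bond, N4-C8 rises to a double bond, and C7-N4 drops to a single bond.

B: So the varied group stands on an atom that loses a bond. What would one expect from the structures alone?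

A: The forecaster pictured C8 turning planar in the transition state. It reasoned that a group able to conjugate with the growing pi system would stabilize that transition state. The forecaster expected the aryl ring of the 4-chlorophenyl group to overlap with the p orbital developing on C8. It argued that the dioxolanyl group had no pi system to share and that its oxygens could withdraw only through sigma bonds. The forecaster concluded that the 4-chlorophenyl member would have the lower barrier, and it guessed the size of the gap as well. The level is ωB97M-V/def2-TZVP//B3LYP-D3(BJ)/def2-SVP in the gas phase and the energies are given in electronic energy, unless something else is named; a barrier is counted from the reactant at its lowest located minimum. On the ordering of the two members, the blind forecast that the 4-chlorophenyl member would have the lower barrier holds: the barrier in electronic energy above the reactant at its lowest located minimum at ωB97M-V/def2-TZVP//B3LYP-D3(BJ)/def2-SVP in the gas phase for the 1,3-dioxolan-2-yl member, 41.4 kcal/mol, is higher than that for the 4-chlorophenyl member, 33.7 kcal/mol. The blind forecast of 4.0 kcal/mol for the gap by which the 4-chlorophenyl member would lie below the other, both barriers taken in electronic energy above the reactant at its lowest located minimum at ωB97M-V/def2-TZVP//B3LYP-D3(BJ)/def2-SVP in the gas phase, came out 3.7 kcal/mol too small.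

B: Put from one member to the other?

A: The barrier in electronic energy above the reactant at its lowest located minimum at ωB97M-V/def2-TZVP//B3LYP-D3(BJ)/def2-SVP in the gas phase of the 4-chlorophenyl member lies 7.7 kcal/mol below that of the 1,3-dioxolan-2-yl member.

B: Now each transition state. The bond that carries the change is C6-C8, with its two end carbons. What has happened there?

A: By bond order is meant the Wiberg bond order in the IAO basis, by charge the IAO charge, at B3LYP-D3(BJ)/def2-SVP. For that bond and those two carbons, the two members are about the same in the share of its change in bond order that C6-C8 has made, the charge on C6 and the charge on C8, all at the transition state.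

B: Where on the path does each saddle point stand?

A: The transition state is central in both members.

B: And where does the step end?

A: The reaction energy in electronic energy between the separate, relaxed molecules of the two sides at ωB97M-V/def2-TZVP//B3LYP-D3(BJ)/def2-SVP in the gas phase for the 4-chlorophenyl member, 1.1 kcal/mol, is lower than that for the 1,3-dioxolan-2-yl member, 9.1 kcal/mol.

B: What do the barriers look like at the level used for the geometries?

A: The barrier in electronic energy above the reactant at its lowest located minimum at B3LYP-D3(BJ)/def2-SVP in the gas phase for the 4-chlorophenyl member, 28.4 kcal/mol, is lower than that for the 1,3-dioxolan-2-yl member, 38.1 kcal/mol.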